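`CCOC(=O)[C@@H]1[C@H](C)[C@H:2]2[N:7]=[N:4][C@@H:6]1[CH:3]=[N:9]2`

Reading the bicycle as drawn: bridgehead C2 sits next to the carbon with the methyl group, and bridgehead C6 sits next to the carbon with the ester group. C2 and C6 are also linked by an azo bridge, N7 on C2 and N4 on C6, and by an imine bridge, N9 on C2 and C3 on C6.

The step as drawn: `CCOC(=O)[C@@H]1[C@H](C)[C@H:2]2[N:7]=[N:4][C@@H:6]1[CH:3]=[N:9]2>>CCOC(=O)[C@@H]1[C@H](C)[CH:2]=[N:9][CH:3]=[CH:6]1.[N:4]#[N:7]`

The step drawn here, read from left to right, is a retro-Diels-Alder loss of dinitrogen from the bridged adduct of an azine and an alkene or allene.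

Two bonds break, C6-N4 and N7-C2. In the drawn product C2-N9 rises to a double bond, C6-C3 rises to a double bond, N9-C3 drops to a single bond, and N4 and N7 leave as dinitrogen.

The forecaster pictured one concerted shift of electrons. It judged the breaking bonds to be ordinary single bonds. It assumed the ester and methyl groups to be mostly spectators. It reasoned that conjugation of the imine should trim the barrier somewhat. The forecaster reasoned that the new dinitrogen triple bond should push the reaction energy strongly downhill. It expected the opening of the bicycle into a conjugated ring to push the same way.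

The setting, unless another is named: electronic energy, ωB97M-V/def2-TZVP//B3LYP-D3(BJ)/def2-SVP, the gas phase, with a barrier measured from the reactant at its lowest located minimum.

The calculation places the saddle point at a barrier of 13.6 kcal/mol in electronic energy above the reactant at its lowest located minimum at ωB97M-V/def2-TZVP//B3LYP-D3(BJ)/def2-SVP in the gas phase. The blind forecast of 29.0 kcal/mol for the barrier in electronic energy above the reactant at its lowest located minimum at ωB97M-V/def2-TZVP//B3LYP-D3(BJ)/def2-SVP in the gas phase proved 15.4 kcal/mol too high.

Now the ladder of energies for that same saddle point. First on it comes a barrier of 11.5 kcal/mol in electronic energy with zero-point energy above the reactant at its lowest located minimum at ωB97M-V/def2-TZVP//B3LYP-D3(BJ)/def2-SVP in the gas phase. Next stands a barrier of 11.9 kcal/mol in enthalpy above the reactant at its lowest located minimum at ωB97M-V/def2-TZVP//B3LYP-D3(BJ)/def2-SVP in the gas phase. The harmonic treatment brings a barrier of 11.0 kcal/mol in free energy (harmonic, 1 atm) above the reactant at its lowest located minimum at ωB97M-V/def2-TZVP//B3LYP-D3(BJ)/def2-SVP in the gas phase. Treating the low modes separately brings a barrier of 11.2 kcal/mol in free energy (low modes after Grimme, 1 atm) above the reactant at its lowest located minimum at ωB97M-V/def2-TZVP//B3LYP-D3(BJ)/def2-SVP in the gas phase.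

The standard state of a free energy for a dissolved species is the reference concentration at which that species is counted. The molar versions are a barrier of 11.0 kcal/mol in free energy (harmonic, 1 M) above the reactant at its lowest located minimum at ωB97M-V/def2-TZVP//B3LYP-D3(BJ)/def2-SVP in the gas phase and a barrier of 11.2 kcal/mol in free energy (low modes after Grimme, 1 M) above the reactant at its lowest located minimum at ωB97M-V/def2-TZVP//B3LYP-D3(BJ)/def2-SVP in the gas phase.

On to the methods. Level after level on the same structures (the saddle point and the minima on both sides, from B3LYP-D3(BJ)/def2-SVP), the barrier in electronic energy above the reactant at its lowest located minimum in the gas phase reads 9.9 kcal/mol at B3LYP-D3(BJ)/def2-SVP, 8.4 kcal/mol at B3LYP-D3(BJ)/def2-TZVP, 13.8 kcal/mol at PBE0-D3(BJ)/def2-SVP and 13.6 kcal/mol at ωB97M-V/def2-TZVP. For the basis set, going from B3LYP-D3(BJ)/def2-SVP to B3LYP-D3(BJ)/def2-TZVP//B3LYP-D3(BJ)/def2-SVP, in electronic energy in the gas phase, lowers the barrier, counted from the reactant at its lowest located minimum, by 1.5 kcal/mol. For the functional, going from B3LYP-D3(BJ)/def2-SVP to PBE0-D3(BJ)/def2-SVP//B3LYP-D3(BJ)/def2-SVP, in electronic energy in the gas phase, raises the barrier, counted from the reactant at its lowest located minimum, by 3.9 kcal/mol.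

Where does the step lead? The path ends at a reaction energy of -34.6 kcal/mol in electronic energy between the minima at the two ends of the path at ωB97M-V/def2-TZVP//B3LYP-D3(BJ)/def2-SVP in the gas phase. Beside it stands a reaction energy of -32.1 kcal/mol in electronic energy between the minima at the two ends of the path at B3LYP-D3(BJ)/def2-SVP in the gas phase. The two sides also show a reaction energy of -32.1 kcal/mol in electronic energy between the separate, relaxed molecules of the two sides at ωB97M-V/def2-TZVP//B3LYP-D3(BJ)/def2-SVP in the gas phase. The blind forecast of -48.0 kcal/mol for the reaction energy in electronic energy between the separate, relaxed molecules of the two sides at ωB97M-V/def2-TZVP//B3LYP-D3(BJ)/def2-SVP in the gas phase proved 15.9 kcal/mol too low.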